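`C1CC1[C:2]1=[CH:1][CH:5]=[CH:9][C@@H:7]1[SiH3:8]>>C1CC1[C@:2]1([SiH3:8])[CH:7]=[CH:9][CH:5]=[CH:1]1`

`CO[C:2]1=[CH:1][CH:5]=[CH:9][C@@H:7]1[SiH3:8]>>CO[C@@:2]1([SiH3:8])[CH:1]=[CH:5][CH:9]=[CH:7]1`

As drawn, from left to right, either reaction is a [1,5]-sigmatropic shift of a silyl group around a cyclopentadiene ring.

In both reactions the reactant is a cyclopentadiene, a five-membered carbon ring running C2, C1, C5, C9, C7, with the silyl group on the saturated ring carbon C7, which also carries one hydrogen. C2 is the ring neighbour of C7 and is doubly bonded to C1; C5 is doubly bonded to C9. The Si8-C2 bond forms and the Si8-C7 bond breaks. C7-C9 rises to a double bond, as does C1-C5; C2-C1 drops to a single bond, as does C5-C9. The one group that is changed stands on C2, an atom that gains a bond: a cyclopropyl ring in the cyclopropyl member, and a methoxy group, bonded through its oxygen, in the methoxy member. Each product is again a cyclopentadiene, with C2 saturated and carrying the silyl group beside the changed group.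

The numbers compared are electronic energies in the gas phase; at 1.0 kcal/mol or less a gap counts as too close to call; each structure is the one optimised at B3LYP-D3(BJ)/def2-SVP, whatever the level of its energy; both members' barriers are counted from the reactant at its lowest located minimum. At B3LYP/def2-SVP the barrier is 15.9 kcal/mol for the cyclopropyl member and 21.9 kcal/mol for the methoxy member; the cyclopropyl member's is the lower by 6.0 kcal/mol. The barriers at B3LYP-D3(BJ)/def2-SVP are 15.3 kcal/mol for the cyclopropyl member and 20.9 kcal/mol for the methoxy member: the two lie 5.6 kcal/mol apart, and the cyclopropyl member has the lower barrier. Set against B3LYP/def2-SVP, B3LYP-D3(BJ)/def2-SVP moves the cyclopropyl member's barrier by -0.6 kcal/mol and the methoxy member's by -1.0 kcal/mol: the gap (the methoxy member's barrier less the cyclopropyl member's) goes from +6.0 kcal/mol to +5.6 kcal/mol and so moves by 0.4 kcal/mol. Over 132 counted pairs, made of 107 reactions of this class, a single barrier moves by a median of 0.8 kcal/mol, the gap of a pair by a median of 0.4 kcal/mol, signs left aside; eight of ten gaps keep within 0.6 kcal/mol; where the gap is called at B3LYP/def2-SVP, in 102 pairs, the order holds at B3LYP-D3(BJ)/def2-SVP in 94, turns in none and is too close to call in 8; this pair is one of those counted. Turning to a further pair of the class, the gap at B3LYP-D3(BJ)/def2-SVP is estimated as the gap at B3LYP/def2-SVP, plus or minus 0.6 kcal/mol in eight cases of ten; a single barrier is another matter: its median move, 0.8 kcal/mol, is at least twice the gap's, 0.4 kcal/mol; what is counted is how the change of level carries through a pair, not the error of either level. Worked on this pair: a move of 0.4 kcal/mol, within the 0.6 kcal/mol that eight of ten keep; and the order stands: the lower barrier is the cyclopropyl member's at B3LYP/def2-SVP and at B3LYP-D3(BJ)/def2-SVP.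

How often such an estimate holds was counted on some computed cases of the class; for further cases it may hold less often.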